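`C[CH:3]([CH3:9])[S@@:5](C)=[N:2]C(=O)c1cc(F)cc(F)c1`

Question: for this one step, what does each change of level do to the barrier, and how high is the barrier at each of four levels on one set of optimised structures?

Answer: the sulfur S5 carries a methyl group and an isopropyl group, joined through C3, and it is double-bonded to N2. N2 bears a benzoyl group whose ring holds two fluorine atoms. C3 carries a methyl group and C9, and C9 is itself a methyl carbon that holds H9. The reaction as drawn is `C[CH:3]([CH3:9])[S@@:5](C)=[N:2]C(=O)c1cc(F)cc(F)c1>>C[CH:3]=[CH2:9].C[S:5][NH:2]C(=O)c1cc(F)cc(F)c1`. As drawn, from left to right, this step is a syn elimination of a sulfilimine over five centres, the nitrogen taking the beta hydrogen, giving an alkene and a sulfenamide.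

Comparing the two sides, H9 leaves C9 and ends on N2, so H9-N2 forms and H9-C9 breaks. C3-S5 breaks as well, C9-C3 rises to a double bond, and S5-N2 drops to a single bond. The sulfur keeps its methyl group and its bond to nitrogen, and the nitrogen keeps its benzoyl group. One molecule gives two.

The saddle point and the minima on both sides were optimised at B3LYP-D3(BJ)/def2-SVP in gas phase. Every other level is a single point on those structures. What does each level do to the barrier, and how high does the barrier then stand? What follows is electronic energy at B3LYP-D3(BJ)/def2-SVP in the gas phase, with each barrier counted from the reactant at its lowest located minimum, wherever nothing else is named.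

Start with the shifts, one level at a time. From B3LYP-D3(BJ)/def2-SVP to B3LYP-D3(BJ)/6-31G(d)//B3LYP-D3(BJ)/def2-SVP the barrier, counted from the reactant at its lowest located minimum, rises by 3.2 kcal/mol; both barriers are in electronic energy in the gas phase. Next, from B3LYP-D3(BJ)/def2-SVP to M06-2X/6-311+G(d,p)//B3LYP-D3(BJ)/def2-SVP the barrier, counted from the reactant at its lowest located minimum, rises by 7.0 kcal/mol; both barriers are in electronic energy in the gas phase. For the last level, from B3LYP-D3(BJ)/def2-SVP to PBE0-D3(BJ)/def2-TZVP//B3LYP-D3(BJ)/def2-SVP the barrier, counted from the reactant at its lowest located minimum, rises by 7.0 kcal/mol; both barriers are in electronic energy in the gas phase.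

Now the barriers themselves, in the same order of levels. Level after level on the same structures (the saddle point and the minima on both sides, from B3LYP-D3(BJ)/def2-SVP), the barrier in electronic energy above the reactant at its lowest located minimum in the gas phase reads 23.5 kcal/mol at B3LYP-D3(BJ)/def2-SVP, 26.7 kcal/mol at B3LYP-D3(BJ)/6-31G(d), 30.5 kcal/mol at M06-2X/6-311+G(d,p) and 30.5 kcal/mol at PBE0-D3(BJ)/def2-TZVP.

There remains the energy between the two sides of the step, the reactant on one and the alkene and sulfenamide on the other. The calculation gives a reaction energy of 2.1 kcal/mol at B3LYP-D3(BJ)/def2-SVP in the gas phase, in electronic energy, between the separate, relaxed molecules of the two sides. With the basis set changed, the value is a reaction energy of 5.6 kcal/mol at B3LYP-D3(BJ)/6-31G(d)//B3LYP-D3(BJ)/def2-SVP in the gas phase, in electronic energy, between the separate, relaxed molecules of the two sides. The next level gives a reaction energy of 2.3 kcal/mol at M06-2X/6-311+G(d,p)//B3LYP-D3(BJ)/def2-SVP in the gas phase, in electronic energy, between the separate, relaxed molecules of the two sides. The last one brings a reaction energy of 10.0 kcal/mol at PBE0-D3(BJ)/def2-TZVP//B3LYP-D3(BJ)/def2-SVP in the gas phase, in electronic energy, between the separate, relaxed molecules of the two sides.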